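Notes to self on the ring closure of `COC(=O)N[C:1](/[CH:2]=[CH:7]\[CH:8]=[CH2:6])=[CH2:5]`. Reading the drawing: C1 carries the nitrogen of a methyl carbamate group and is double-bonded to the methylene end C5. C1 is also joined to C2, C2 is double-bonded to C7, C7 is joined to C8, and C8 is double-bonded to the other methylene end, C6. That makes a chain of six carbons with three double bonds, the middle one drawn cis, and the carbamate nitrogen sits on C1, right next to one of the two termini.

The product is `COC(=O)N[C:1]1=[CH:2][CH:7]=[CH:8][CH2:6][CH2:5]1`. The two methylene ends are joined, so a six-membered carbocycle closes. C6-C5 forms. C6-C8 drops to a single bond, C7-C2 drops to a single bond, and C1-C5 drops to a single bond. C8-C7 rises to a double bond and C2-C1 rises to a double bond. The carbamate group itself is untouched as drawn; its nitrogen ends up on a ring carbon of the new diene.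

The saddle point and the minima on both sides were optimised at B3LYP-D3(BJ)/def2-SVP; every other level is a single point on those geometries. Questions I want answered: how high is the barrier at the level of the geometries? What do the other four levels give for the same step? And what is the share of the dispersion term?

Convention before any energy: what follows is electronic energy at B3LYP-D3(BJ)/def2-SVP in the gas phase wherever nothing else is named, with each barrier counted from the reactant at its lowest located minimum.

For the barriers, on the geometries optimised at B3LYP-D3(BJ)/def2-SVP, the saddle point's and those of the minima on both sides, the barrier in electronic energy above the reactant at its lowest located minimum in the gas phase comes to 24.8 kcal/mol at B3LYP-D3(BJ)/def2-SVP, 26.1 kcal/mol at B3LYP/def2-SVP, 23.7 kcal/mol at PBE0-D3(BJ)/def2-TZVP, 26.8 kcal/mol at ωB97M-V/def2-TZVP and 26.3 kcal/mol at ωB97X-D/def2-SVP.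

The reaction energies get their own paragraph. The geometry's own level yields a -21.2 kcal/mol reaction energy in electronic energy between the separate, relaxed molecules of the two sides at B3LYP-D3(BJ)/def2-SVP in the gas phase. Leaving the dispersion term out, I have a -20.3 kcal/mol reaction energy in electronic energy between the separate, relaxed molecules of the two sides at B3LYP/def2-SVP//B3LYP-D3(BJ)/def2-SVP in the gas phase. Next in my order of levels comes a -24.5 kcal/mol reaction energy in electronic energy between the separate, relaxed molecules of the two sides at PBE0-D3(BJ)/def2-TZVP//B3LYP-D3(BJ)/def2-SVP in the gas phase. Then there is a -23.4 kcal/mol reaction energy in electronic energy between the separate, relaxed molecules of the two sides at ωB97M-V/def2-TZVP//B3LYP-D3(BJ)/def2-SVP in the gas phase. The remaining entry is a -26.4 kcal/mol reaction energy in electronic energy between the separate, relaxed molecules of the two sides at ωB97X-D/def2-SVP//B3LYP-D3(BJ)/def2-SVP in the gas phase.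

Now the shifts of the barrier, same order of levels. On the dispersion term: at B3LYP-D3(BJ)/def2-SVP, in electronic energy, the D3(BJ) dispersion term lowers the barrier, counted from the reactant at its lowest located minimum, by 1.3 kcal/mol. For the next level, set against B3LYP-D3(BJ)/def2-SVP, PBE0-D3(BJ)/def2-TZVP//B3LYP-D3(BJ)/def2-SVP lowers the barrier, counted from the reactant at its lowest located minimum, by 1.1 kcal/mol, both in electronic energy in the gas phase. Going on, set against B3LYP-D3(BJ)/def2-SVP, ωB97M-V/def2-TZVP//B3LYP-D3(BJ)/def2-SVP raises the barrier, counted from the reactant at its lowest located minimum, by 2.0 kcal/mol, both in electronic energy in the gas phase. Finally, set against B3LYP-D3(BJ)/def2-SVP, ωB97X-D/def2-SVP//B3LYP-D3(BJ)/def2-SVP raises the barrier, counted from the reactant at its lowest located minimum, by 1.5 kcal/mol, both in electronic energy in the gas phase.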